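`CC(C)(C)[N+:2](=[CH2:6])[O-:7].CO[C:5]#[C:4]C`

I start with what hangs on the atoms that will react. In the nitrone, C6 is a methylene end, carrying hydrogens and nothing else, while N2 next to it bears the tert-butyl group and O7 carries the negative charge. In the alkyne, C5 bears the methoxy group and C4 bears a methyl group. Here is the reaction as drawn: `CC(C)(C)[N+:2](=[CH2:6])[O-:7].CO[C:5]#[C:4]C>>CO[C:5]1=[C:4](C)[O:7][N:2](C(C)(C)C)[CH2:6]1`.

Reading across the arrow, C6 ends up joined to C5 and O7 ends up joined to C4, so two bonds form, C6-C5 and O7-C4, and a ring of five atoms closes in the product. C6-N2 is drawn double on the left and single on the right; C5-C4 is drawn triple on the left and double on the right. The methoxy group stays on C5, now bonded to C6, and the methyl group stays on C4, now bonded to O7. The step drawn here, read from left to right, is a 1,3-dipolar cycloaddition of a nitrone to an alkyne.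

The saddle point and the minima on both sides were optimised at B3LYP-D3(BJ)/def2-SVP, and at the saddle point the reacting atoms form a ring of five atoms. Every other level in this text is a single point on those same geometries. Before I plan anything around a number, I want to know a few things. How high is the barrier at each level? How far apart do the levels put it? And what becomes of the reaction energy?

Energies are given in electronic energy at B3LYP-D3(BJ)/def2-SVP in the gas phase and a barrier is counted from the separated molecules, unless something else is named. The nitrone and the alkyne reach the saddle point over a barrier that comes to 8.2 kcal/mol above the separated molecules, in electronic energy at B3LYP-D3(BJ)/def2-SVP in the gas phase. The first single point on the same structures gives a barrier that comes to 12.5 kcal/mol above the separated molecules, in electronic energy at B3LYP-D3(BJ)/def2-TZVP//B3LYP-D3(BJ)/def2-SVP in the gas phase. The next one brings a barrier that comes to 10.4 kcal/mol above the separated molecules, in electronic energy at M06-2X/6-31G(d)//B3LYP-D3(BJ)/def2-SVP in the gas phase, and the one after that brings a barrier that comes to 14.8 kcal/mol above the separated molecules, in electronic energy at M06-2X/def2-TZVP//B3LYP-D3(BJ)/def2-SVP in the gas phase. Then come a barrier that comes to 7.3 kcal/mol above the separated molecules, in electronic energy at PBE0-D3(BJ)/def2-SVP//B3LYP-D3(BJ)/def2-SVP in the gas phase and a barrier that comes to 11.0 kcal/mol above the separated molecules, in electronic energy at PBE0-D3(BJ)/def2-TZVP//B3LYP-D3(BJ)/def2-SVP in the gas phase.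

Now the other end of the step, the ring product `COC1=C(C)ON(C(C)(C)C)C1`. Going from the two starting molecules to it, the calculation finds a reaction energy of -52.4 kcal/mol between the separate, relaxed molecules of the two sides, in electronic energy at B3LYP-D3(BJ)/def2-SVP in the gas phase. The same geometries, taken at the next level, carry a reaction energy of -45.9 kcal/mol between the separate, relaxed molecules of the two sides, in electronic energy at B3LYP-D3(BJ)/def2-TZVP//B3LYP-D3(BJ)/def2-SVP in the gas phase. Two single points after that supply a reaction energy of -58.1 kcal/mol between the separate, relaxed molecules of the two sides, in electronic energy at M06-2X/6-31G(d)//B3LYP-D3(BJ)/def2-SVP in the gas phase and a reaction energy of -50.4 kcal/mol between the separate, relaxed molecules of the two sides, in electronic energy at M06-2X/def2-TZVP//B3LYP-D3(BJ)/def2-SVP in the gas phase. The last pair supplies a reaction energy of -59.1 kcal/mol between the separate, relaxed molecules of the two sides, in electronic energy at PBE0-D3(BJ)/def2-SVP//B3LYP-D3(BJ)/def2-SVP in the gas phase and a reaction energy of -54.3 kcal/mol between the separate, relaxed molecules of the two sides, in electronic energy at PBE0-D3(BJ)/def2-TZVP//B3LYP-D3(BJ)/def2-SVP in the gas phase.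

Back to the barrier, and to how each single point stands against the geometry's own level, taken in the same order. In electronic energy in the gas phase, the change from B3LYP-D3(BJ)/def2-SVP to B3LYP-D3(BJ)/def2-TZVP//B3LYP-D3(BJ)/def2-SVP raises the barrier, counted from the separated molecules, by 4.3 kcal/mol. In the next case, in electronic energy in the gas phase, the change from B3LYP-D3(BJ)/def2-SVP to M06-2X/6-31G(d)//B3LYP-D3(BJ)/def2-SVP raises the barrier, counted from the separated molecules, by 2.2 kcal/mol. For the one after it, in electronic energy in the gas phase, the change from B3LYP-D3(BJ)/def2-SVP to M06-2X/def2-TZVP//B3LYP-D3(BJ)/def2-SVP raises the barrier, counted from the separated molecules, by 6.6 kcal/mol. Then, in electronic energy in the gas phase, the change from B3LYP-D3(BJ)/def2-SVP to PBE0-D3(BJ)/def2-SVP//B3LYP-D3(BJ)/def2-SVP moves the barrier, counted from the separated molecules, by 0.9 kcal/mol: the two values count as about the same. Last of all, in electronic energy in the gas phase, the change from B3LYP-D3(BJ)/def2-SVP to PBE0-D3(BJ)/def2-TZVP//B3LYP-D3(BJ)/def2-SVP raises the barrier, counted from the separated molecules, by 2.8 kcal/mol.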